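`C[C:2](N)=[CH2:3].[H]/N=[CH:1]\ON`

Look first at what is drawn. One partner is the same in both reactions: `C[C:2](N)=[CH2:3]`, in which C2 bears a methyl group and an amino group and C3 is the methylene end. The other partner has an imine carbon, C1, which carries the hydrogen H1 and one further group. In the aminooxy member that partner is `[H]/N=[CH:1]\ON`, in the diazenyl (cis) member it is `[H]/N=N\[CH:1]=N/[H]`. Where does the change sit? Directly on C1, an atom that takes part in two of the changing bonds. C3-C1 forms, C2-H1 forms and C1-H1 breaks, and the reacting atoms make a ring of four atoms at the transition state. The aminooxy case written out is `C[C:2](N)=[CH2:3].[H]/N=[CH:1]\ON>>[H]/N=[C:1](/ON)[CH2:3][CH:2](C)N`.

What would you say from the structures alone? The forecaster reasoned that C3 attacks C1 as a nucleophile and that H1 then slides over to C2. It thought that the barrier would depend on how well the group on C1 lets that carbon accept the attack. The forecaster argued that the oxygen of the aminooxy group would push lone-pair density toward C1 and make it a poor target. It reasoned that the diazenyl group would pull density away from C1 and, mistakenly, that the group would spread the developing negative charge over its nitrogen chain: attack at C1 puts that charge on the imine nitrogen, which is not conjugated with the group once C1 is tetrahedral. The forecaster expected the diazenyl (cis) member to have the lower barrier, with a gap that should be clear.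

Before any energy, the convention: the level is ωB97M-V/def2-TZVP//B3LYP-D3(BJ)/def2-SVP in the gas phase and the energies are given in electronic energy, unless something else is named; a barrier is counted from the complex of the two partners. On which member comes first: the blind forecast that the diazenyl (cis) member would have the lower barrier holds: the barrier in electronic energy above the complex of the two partners at ωB97M-V/def2-TZVP//B3LYP-D3(BJ)/def2-SVP in the gas phase for the diazenyl (cis) member, 41.2 kcal/mol, is lower than that for the aminooxy member, 62.0 kcal/mol. And the size of the gap? The blind forecast of 4.0 kcal/mol for the gap by which the diazenyl (cis) member would lie below the other, both barriers taken in electronic energy above the complex of the two partners at ωB97M-V/def2-TZVP//B3LYP-D3(BJ)/def2-SVP in the gas phase, came out 16.8 kcal/mol too small. Stated from one member to the other, the barrier in electronic energy above the complex of the two partners at ωB97M-V/def2-TZVP//B3LYP-D3(BJ)/def2-SVP in the gas phase of the aminooxy member lies 20.8 kcal/mol above that of the diazenyl (cis) member.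

Now you can look at each saddle point. A word on the quantities: the charges are IAO charges and the bond orders are of Wiberg's kind, in the IAO basis, at B3LYP-D3(BJ)/def2-SVP. The group stands on C1. Begin with the new carbon-carbon bond there: at the transition state of the aminooxy member, C1-H1 is less advanced than C3-C1, and at the transition state of the aminooxy member, C3-C1 is further along than C2-H1. In the other member, C3-C1 is further along than C1-H1 at the transition state of the diazenyl (cis) member, and at the transition state of the diazenyl (cis) member, C2-H1 is less advanced than C3-C1. Where on the path do these points lie? In the calculation the transition state is central in both members. Set side by side, the two members are about the same in the C3-C1 distance, the C1-H1 distance, the charge on C3 and the charge on C2, all at the transition state. What differs? For the hydrogen's new bond, C2-H1 at the transition state of the aminooxy member, 1.82 Å, is longer than that bond at the transition state of the diazenyl (cis) member, 1.78 Å. On the substituted carbon itself, the charge on C1 at the transition state of the diazenyl (cis) member, 0.13 e, is more negative than that at the transition state of the aminooxy member, 0.25 e. And where does the step end? The reaction energy in electronic energy between the minima at the two ends of the path at ωB97M-V/def2-TZVP//B3LYP-D3(BJ)/def2-SVP in the gas phase for the diazenyl (cis) member, -23.2 kcal/mol, is lower than that for the aminooxy member, -20.7 kcal/mol.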